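The forecaster thought of the four-membered lactone ring on seeing the structures. The step as drawn is `O=[C:9]1[CH2:8][C@@H:6](c2ccccc2F)[O:5]1>>O=[C:9]=[CH2:8].Fc1ccccc1[CH:6]=[O:5]`. As drawn, from left to right, this step is a [2+2] cycloreversion of a beta-lactone to a ketene and a carbonyl compound. The ring consists of C9, C8, C6 and O5. C9 carries the exocyclic carbonyl oxygen, C8 is a methylene carbon, and C6 bears a hydrogen and an ortho-fluorophenyl group. Across the step, C8-C6 and O5-C9 break, C8-C9 rises to a double bond in the ketene, and C6-O5 rises to a double bond in the aldehyde.

The forecaster reasoned that two sigma bonds were being traded for two pi bonds. It concluded that the step should cost energy overall. The forecaster judged that this thermal four-center fragmentation would have no lone-pair assistance beyond the ring oxygen, and that its barrier should have the usual magnitude for that kind of fragmentation. The substituents would then decide how unevenly the two ring bonds should stretch. The forecaster argued that the aryl ring on C6 would stabilize positive charge developing there as C8-C6 stretched. It reasoned that negative charge developing on the C8-C9 fragment would spread onto the exocyclic oxygen. The ortho fluorine was thought to weaken the stabilization at C6 slightly, but it should not change the ordering. The forecaster concluded that C8-C6 should be far stretched at the transition state. O5-C9 was expected to lag, still only somewhat beyond a normal ester carbon-oxygen bond. One would expect the aldehyde oxygen to bond to the central ketene carbon first in the reverse direction, and the carbon-carbon bond would close second. The forecaster inferred a late transition state from two things: the step should cost energy, and a carbon-carbon bond should be largely severed while the oxygen-acyl bond should only begin to lengthen.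

Geometry comes first in the calculation. The optimised reactant has C8-C6 measuring 1.55 Å at the reactant end of the path. The saddle point has C8-C6 measuring 2.38 Å at the transition state. The forecast of 2.25 Å for C8-C6 came out 0.13 Å too short, which counts as a hit. The other ring bond enters with O5-C9 measuring 1.37 Å at the reactant end of the path. At the saddle point the structure has O5-C9 measuring 1.67 Å at the transition state. The forecast of 1.80 Å for O5-C9 came out 0.13 Å too long, which counts as a hit.

Now the energies. The path runs in one stage. Unless something else is named, an energy here is an enthalpy at ωB97M-V/def2-TZVP on geometries from B3LYP-D3(BJ)/def2-SVP in the gas phase, and a barrier is counted from the minimum at the reactant end of the path. The overall step comes to a reaction energy of 23.4 kcal/mol in enthalpy between the minima at the two ends of the path at ωB97M-V/def2-TZVP//B3LYP-D3(BJ)/def2-SVP in the gas phase. The climb comes out as a 53.9 kcal/mol barrier in enthalpy above the minimum at the reactant end of the path at ωB97M-V/def2-TZVP//B3LYP-D3(BJ)/def2-SVP in the gas phase. The blind forecast of 52.0 kcal/mol for the barrier in enthalpy above the minimum at the reactant end of the path at ωB97M-V/def2-TZVP//B3LYP-D3(BJ)/def2-SVP in the gas phase came out 1.9 kcal/mol too low, which counts as a hit.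

How far have the bonds changed at the saddle point? Charges are IAO charges and bond orders are Wiberg bond orders in the IAO basis, at B3LYP-D3(BJ)/def2-SVP. The two ring bonds carry a bond order of 0.30 for C8-C6 at the transition state and a bond order of 0.54 for O5-C9. The remaining two bonds show a bond order of 1.38 for C8-C9 and a bond order of 1.30 for C6-O5. C8-C6 stands at 70% of its change in bond order, and O5-C9 stands at 48% of its change in bond order. The two breaking bonds have made 59% of their change in bond order on average. On the look of the saddle point, the blind forecast that the transition state would be late does not hold: the saddle point is central.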